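In this reaction, `C[C:8](=[O:7])[C:9](c1cccnc1)=[C:4]=[O:10].CO[C:6]#[CH:2]>>CO[c:6]1[o:7][c:8](C)[c:9](-c2cccnc2)[c:4](=[O:10])[cH:2]1`, how far along its path does the saddle point lie, and does the step go with its class?

Two bonds have to be made, O7-C6 and C4-C2, and the other changes are changes of order between atoms that stay bonded. As drawn, from left to right, this step is a [4+2] cycloaddition of an alpha-oxoketene with an alkyne to a 4H-pyran-4-one.

Start with the left-hand partner, the alpha-oxoketene. It holds a chain of four atoms that all take part: O7 is double-bonded to C8, C8 is single-bonded to C9, and C9 is double-bonded to C4. C4 in turn is double-bonded to O10, which makes C4 the central carbon of the ketene unit, with two neighbours and no further group. C8 carries a methyl group. C9 carries a pyridine ring, attached through the ring carbon meta to the nitrogen.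

The other partner is a small alkyne with a triple bond between C6 and C2. C6 carries a methoxy group, attached through its oxygen. C2 is the terminal end of the alkyne and carries a hydrogen.

Now follow the atoms into the product. O7, the ketone oxygen of the left-hand partner, joins C6, the carbon with the methoxy group, and O7-C6 is a new bond. C4, the ketene carbon, joins C2, the carbon with the hydrogen, and C4-C2 is the other new bond. The two ends of the chain are now tied to the two ends of the alkyne, so a ring closes. The ring of the product has six members, five carbons and one oxygen. Walking round it, you pass O7, C6, C2, C4, C9 and C8, and then you are back at O7.

Inside that ring the bonds are redrawn. O7-C8 drops to a single bond. C8-C9 rises to a double bond. C9-C4 drops to a single bond. C6-C2 goes from the triple bond of the alkyne to a double bond of the ring. C4 keeps O10 as a carbonyl group, now a ring ketone across from O7.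

The groups stay where they were. The methoxy group on C6 and the methyl group on C8 both stand next to O7, the pyridine ring on C9 stands next to the carbonyl carbon C4, and C2 keeps its hydrogen.

Counted from the complex of the two partners, the energies are electronic, at B3LYP-D3(BJ)/def2-SVP in the gas phase; how far a bond has come is measured by the share made of its change in Wiberg bond order from end to end of the path. 13.5 kcal/mol is the barrier, -68.7 kcal/mol the reaction energy. At the saddle point O7-C6 measures 2.63 Å (bond order 0.02) and C4-C2 measures 2.13 Å (bond order 0.29). 14%: so far, on the mean, the two forming bonds have come at the saddle point; over 102 steps of the class, computed alike, the median is 24%, and the middle eight tenths run from 15% to 27%: this step lies at the lower edge of that span, within a point of its end. Up to a reaction energy of -58.8 kcal/mol, their median, these steps make up the more downhill half, with saddle points at a median of 21%; the other half at 26%: in this class the bonds have come less far at the saddle points of the more downhill steps; this step is of the more downhill half. Three classes, computed alike and ordered by their median reaction energies, each with that median and, behind it, the median of how far the bonds have come at its saddle points: this step's class, 102 steps: -58.8 kcal/mol, 24%; a 1,3-dipolar cycloaddition of a nitrone to an imine, 39 steps: -12.6 kcal/mol, 44%; a [1,5]-sigmatropic hydrogen shift, 528 steps: -3.2 kcal/mol, 49%. In 0 of every 100 steps of this step's class the bond that stands in O7-C6's place is further along at the saddle point than the one in C4-C2's, in 81 the other way round; in 19 the two are level or no call can be made; in this step C4-C2 is the further along. In this step's class the bonds have come within 9 points of the class's median in eight of ten or more of the steps: so much to allow for on a next step of the class; less far the more downhill that next step is.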